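`[CH:1]#[N+:9][O-:2].CC(C)N(C)[C:8]#[N:5]>>CC(C)N(C)[c:8]1[o:2][n:9][cH:1][n:5]1`

`Br[C:1]#[N+:9][O-:2].CC(C)N(C)[C:8]#[N:5]>>CC(C)N(C)[c:8]1[o:2][n:9][c:1](Br)[n:5]1`

Taken from left to right as drawn, the one reaction is a 1,3-dipolar cycloaddition of a nitrile oxide to a cyano group and so is the other.

In the hydrogen member and the bromo member alike, the cyano partner on the left-hand side is one molecule: C8 is triple-bonded to N5, and C8 carries an amine nitrogen that bears a methyl and an isopropyl group. Beside it stands the nitrile oxide, a chain of C1, N9 and O2, with C1 triple-bonded to N9, O2 singly bonded to N9, a formal plus charge on N9 and a formal minus charge on O2. The right-hand side of each member is one neutral molecule with a ring of five atoms, running C1, N9, O2, C8, N5 and back to C1. That ring has two bonds the left-hand side lacks: C1-N5 and O2-C8. No bond between labelled atoms is gone. C1-N9 and N5-C8 are triple on the left-hand side and double in the ring. The one group that changes stands on C1: a hydrogen atom in the hydrogen member, a bromine atom in the bromo member. On the left-hand side, C1 is the carbon end of the nitrile oxide, and the group is bonded directly to this atom whose bonds change. On the right-hand side the group is again on C1, the ring carbon between N9 and N5.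

A difference of 1.0 kcal/mol or less is too close to call; above that, the lower reaction energy is the more negative or less positive one; gas phase and electronic energy are common to the four reaction energies; for both members the reaction energy is taken between the separate, relaxed molecules of the two sides, right-hand side less left-hand side; structures are not part of the comparison: reactants and products are those optimised at B3LYP-D3(BJ)/def2-SVP for both levels.

Taken at B3LYP/def2-SVP, the reaction energy is -59.8 kcal/mol in the hydrogen member's case and -64.9 kcal/mol in the bromo member's; the bromo member's reaction energy is the lower of the two, by 5.1 kcal/mol.

The hydrogen member's reaction energy at B3LYP-D3(BJ)/def2-SVP amounts to -63.4 kcal/mol, the bromo member's to -69.3 kcal/mol: the bromo member is lower in reaction energy by 5.9 kcal/mol.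

Subtracting the hydrogen member's reaction energy from the bromo member's gives the energy of a formal exchange: the bromo member's reaction forwards, the hydrogen member's backwards.

The step from B3LYP/def2-SVP to B3LYP-D3(BJ)/def2-SVP changes the reaction energy of the hydrogen member by -3.6 kcal/mol and that of the bromo member by -4.4 kcal/mol: the difference goes from -5.1 kcal/mol to -5.9 kcal/mol, a change of 0.8 kcal/mol.

The count for this class covers 60 pairs built from 45 reactions: one reaction energy shifts by 4.4 kcal/mol and a pair's difference by 0.4 kcal/mol (median sizes); in eight pairs out of ten the difference changes by 0.8 kcal/mol at most; ranking is possible at B3LYP/def2-SVP for 38 pairs: at B3LYP-D3(BJ)/def2-SVP the ranking comes out the same in 38, opposite in none, too close to call in none; this pair is part of that count.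

Looking ahead to the next pair of this class, no correction is applied: the difference at B3LYP/def2-SVP is taken over at B3LYP-D3(BJ)/def2-SVP, and eight times out of ten that misses by 0.8 kcal/mol or less; in 38 of the 38 ranked pairs the lower member stays the same; for a single reaction energy the median shift is 4.4 kcal/mol, two times the difference's 0.4 kcal/mol or more; the accuracy of either level is not what these counts test.

Held against that rule, this pair's difference changes by 0.8 kcal/mol, within the rule's 0.8 kcal/mol; the ranking is the same both times: the bromo member lies lower at B3LYP/def2-SVP and at B3LYP-D3(BJ)/def2-SVP.

How often such an estimate holds was counted on some computed cases of the class; for further cases it may hold less often.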